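`C[C@@H:8](CO)[NH:3]C=O`

I start with the ring. Four atoms make it at the transition state: C8, N3, H3 and H8. C8 and N3 are already bonded to each other. H8 stands on C8, H3 stands on N3. The ring is closed by the contact between the two hydrogens.

The whole reaction is `C[C@@H:8](CO)[NH:3]C=O>>C/[C:8](CO)=[N:3]/C=O.[H][H]`. The reactant is `C[C@@H:8](CO)[NH:3]C=O`. C8 bears a methyl group, a hydroxymethyl group, H8 and N3. N3 bears a formyl group and H3. The products are `C/C(CO)=N/C=O` and `[H][H]`.

Now I go through the bonds. H8-H3 forms. C8-H8 breaks. N3-H3 breaks. C8-N3 rises to a double bond. That is the complete list. The methyl group, the hydroxymethyl group and the formyl group are drawn the same on both sides of the arrow.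

What is open? How high is the barrier? Where on the path does the transition state lie? How far has each of the three bonds to hydrogen come there? Does the path have one stage or several?

I fix my terms, and I do it once. For the bonds, bond orders are Wiberg bond orders in the IAO basis and charges are IAO charges. For the energies, barriers are counted from the minimum at the reactant end of the path; unless something else is named they are given in electronic energy, in the gas phase, at B3LYP-D3(BJ)/def2-SVP.

I take the shape of the path as my starting question. In the calculation, the path has a single stage. I accept that and look for the one saddle point.

Where is it? On the computed path, the transition state lies at 45% of the stretch of the path in which the bonds change. Is that nearer to one end in terms of the bonds themselves? Here judged by how far the bond changes have come, the transition state is central.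

Now the height. The climb to the saddle point is a barrier in electronic energy above the minimum at the reactant end of the path at B3LYP-D3(BJ)/def2-SVP in the gas phase that comes to 97.6 kcal/mol. A second level on the same geometry gives a barrier in electronic energy above the minimum at the reactant end of the path at ωB97M-V/def2-TZVP//B3LYP-D3(BJ)/def2-SVP in the gas phase that comes to 97.4 kcal/mol.

Next I compare the bonds at the saddle point, pair by pair. I begin with the new bond and the bond from carbon: at the transition state, H8-H3 is less advanced than C8-H8. Then the new bond and the bond from nitrogen: at the transition state, N3-H3 is further along than H8-H3.

I want to see the atoms themselves close to the top. Three things to look at: the distance between the two hydrogens, the grip of C8 on H8, the grip of N3 on H3. The optimised path shows that at 48% of the stretch of the path in which the bonds change the electronic energy at B3LYP-D3(BJ)/def2-SVP in the gas phase is 97.3 kcal/mol above the minimum at the reactant end of the path, with H8-H3 at 0.91 Å (bond order 0.35), C8-H8 at 1.41 Å (0.37), N3-H3 at 1.56 Å (0.11).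

Each bond also has its own midpoint on the path, and I note them one by one. For the bond from nitrogen, N3-H3 is half changed at 26% of the stretch of the path in which the bonds change. For the bond from carbon, C8-H8 is half changed at 42% of that stretch. For the bond between the hydrogens, H8-H3 is half changed at 58% of that stretch.

One stop remains, near the product end. What I look at now is the pair of hydrogens as a molecule of its own. How close are H3 and H8 to each other? What still ties them to C8 and N3? And what is the energy at that place? Near that end, at 90% of the stretch of the path in which the bonds change the electronic energy at B3LYP-D3(BJ)/def2-SVP in the gas phase is 70.8 kcal/mol above the minimum at the reactant end of the path, with H8-H3 at 0.76 Å (bond order 0.82), C8-H8 at 1.87 Å (0.05), N3-H3 at 2.01 Å (0.00).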